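`FC(F)(F)c1cccc(/[CH:4]=[CH:9]\[CH2:7][N:8]=[N+:1]=[N-:2])c1`

In the reactant, the azide group is attached through N8 to C7, a methylene carbon, and C7 is joined to C9, which carries one hydrogen and a double bond to C4. C4 carries one hydrogen and a phenyl ring, and that ring bears a trifluoromethyl group meta to C4. The reaction as drawn is `FC(F)(F)c1cccc(/[CH:4]=[CH:9]\[CH2:7][N:8]=[N+:1]=[N-:2])c1>>FC(F)(F)c1cccc([C@H:4]([N:2]=[N+:1]=[N-:8])[CH:9]=[CH2:7])c1`. The step drawn here, read from left to right, is a [3,3]-sigmatropic shift of an allylic azide (Winstein rearrangement). Across the C4-C9 double bond of the reactant, the phenyl ring and C7 are drawn cis. Within the azide group of the reactant, N1 is the middle nitrogen, with a formal positive charge, and N2 is the terminal nitrogen, with a formal negative charge. The product is an isomer of the reactant. Its azide group is attached to C4 through N2, with N1 between N2 and N8, and N8 is the terminal nitrogen, with the formal negative charge. N2-C4 is the new bond on the product side, and N8-C7 is lost. C7-C9 rises to a double bond, and C9-C4 drops to a single bond. In the product, C7 is the terminal methylene of a vinyl group and has no bond to nitrogen. C4 bears four different substituents there: hydrogen, the phenyl ring, N2 and C9. It is a stereocentre, drawn as one enantiomer. Electronic energies in the gas phase are used throughout; by reaction energy is meant the difference between the reactant and the product, each at its lowest located minimum; one set of geometries, optimised at B3LYP-D3(BJ)/def2-SVP, serves both levels. This step's reaction energy is 1.2 kcal/mol at M06-2X/def2-TZVP and 0.3 kcal/mol at ωB97M-V/def2-TZVP: a shift of -0.9 kcal/mol. For this class (108 counted steps), shifts run from -1.0 kcal/mol to -0.1 kcal/mol in eight cases of ten, with a median of -0.7 kcal/mol; among those counted, this step lies inside that span. Given a further step of the class, the reaction energy at ωB97M-V/def2-TZVP is estimated as the one at M06-2X/def2-TZVP less 0.7 kcal/mol, give or take 0.6 kcal/mol, as far as that span reaches from the median; such a margin covers the move from one level to the other and says nothing of the error left at the second. Applied to this step, the rule turns 1.2 kcal/mol into 0.5 kcal/mol (less 0.7 kcal/mol), against 0.3 kcal/mol at ωB97M-V/def2-TZVP, a gap of 0.2 kcal/mol, inside the margin.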